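On seeing `[CH2:2]=[CH:8][O:4][CH2:5][C:6](=[CH2:9])CC(=O)OC` and `[CH2:5]=[C:6]([CH2:9][CH2:2][CH:8]=[O:4])CC(=O)OC`, the forecaster thought of a shift in which six atoms close up into a ring. The drawn structures show what has to happen. On one side of the ether oxygen O4 stands a vinyl group, C8 and C2. On the other side stands an allyl unit, C5, C6 and C9, and C6 also carries the methylene group that leads to the methyl ester. C2-C9 forms and O4-C5 breaks. The double bonds move along: in the product C8 and O4 make up an aldehyde group, and the alkene lies between C5 and C6.

The forecaster reasoned that a carbonyl group is strong and that the step should therefore release heat. From that it inferred that the saddle point should lie before the midpoint, and that the new carbon-carbon contact would still be long there. The ether bond was expected to be only moderately stretched at that point. The forecaster judged that the side chain on C6 would count as an ordinary alkyl group outside the reacting array, and that it should do little to the barrier. The forecaster assumed that the unsubstituted vinyl side would give no help beyond the parent case. The path asked for is the boat. The forecaster argued that a boat should cost more than a chair through eclipsing along the chain and repulsion between the termini, and that its forming bond should be somewhat stretched in comparison. On these arguments the forecaster expected a barrier raised above that of a chair.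

The geometry comes first. The optimised saddle point is a ring of six reacting atoms in the boat shape, with a single imaginary frequency of 437i cm-1. The forming bond appears as C2-C9 at 2.40 Å at the transition state, against C2-C9 at 1.55 Å at the product end of the path. The blind forecast of 2.28 Å for C2-C9 at the transition state is 0.12 Å shorter than the calculated value and counts as a hit. The ether bond starts as O4-C5 at 1.42 Å at the reactant end of the path and is found as O4-C5 at 1.97 Å at the transition state. For this bond, the forecast of 1.95 Å for O4-C5 is 0.02 Å shorter than the calculated value and counts as a hit.

How far have the two bonds come? A convention is needed here: by bond order is meant the Wiberg bond order in the IAO basis, by charge the IAO charge, at B3LYP-D3(BJ)/def2-SVP. The ring holds C2-C9 with a bond order of 0.31 at the transition state and O4-C5 with a bond order of 0.40. Counted as progress, C2-C9 has made 31% of its change in bond order, and O4-C5 has made 57% of its change in bond order. In the calculation the two forming and breaking bonds have made 44% of their change in bond order on average. On the position of the saddle point along the path, the blind forecast that the transition state would be early does not hold: the saddle point is central.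

The four bonds that only change their order show the same ring from the other side. On the vinyl side there are C8-O4 with a bond order of 1.40 at the transition state and C2-C8 with a bond order of 1.51. On the allyl side there are C5-C6 with a bond order of 1.38 and C6-C9 with a bond order of 1.50. The whole set is described by a synchronicity of 0.71 at the transition state, and the path runs in one stage.

There remain the energies, with one convention for them: unless something else is named, an energy here is an enthalpy at ωB97M-V/def2-TZVP on geometries from B3LYP-D3(BJ)/def2-SVP in the gas phase, and a barrier is counted from the reactant at its lowest located minimum. Between the two sides the calculation finds a -16.4 kcal/mol reaction energy in enthalpy between the separate, relaxed molecules of the two sides at ωB97M-V/def2-TZVP//B3LYP-D3(BJ)/def2-SVP in the gas phase. The climb to the boat saddle point comes out as a barrier of 36.5 kcal/mol in enthalpy above the reactant at its lowest located minimum at ωB97M-V/def2-TZVP//B3LYP-D3(BJ)/def2-SVP in the gas phase. The blind forecast of 35.0 kcal/mol for the barrier in enthalpy above the reactant at its lowest located minimum at ωB97M-V/def2-TZVP//B3LYP-D3(BJ)/def2-SVP in the gas phase lies 1.5 kcal/mol under the calculated value and counts as a hit.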